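`c1ccc([C:9]([CH:6]=[C:5]=[O:3])=[O:7])cc1.CCO[C:8]#[CH:4]>>CCO[c:8]1[o:7][c:9](-c2ccccc2)[cH:6][c:5](=[O:3])[cH:4]1`

`c1ccc([C:9]([CH:6]=[C:5]=[O:3])=[O:7])cc1.CO[C:8]#[CH:4]>>CO[c:8]1[o:7][c:9](-c2ccccc2)[cH:6][c:5](=[O:3])[cH:4]1`

The pair shown is made of two reactions of a single class: from left to right as drawn, a [4+2] cycloaddition of an alpha-oxoketene with an alkyne to a 4H-pyran-4-one each time.

The ethoxy member and the methoxy member start from the same molecule on the left: a ketene whose end carbon C5 carries O3 and is double-bonded to C6, while C6 is joined to the carbonyl carbon C9, which holds O7 and a phenyl ring. Beside it stands a terminal alkyne, with C4 as the end carbon bearing hydrogen and C8 as the carbon bearing an alkoxy group. On the right each member has one molecule, built around a six-membered ring with one oxygen in it. The ring reads O7, C8, C4, C5, C6, C9 in order, and O3 stands on C5 as a carbonyl oxygen. Two bonds are new on the right-hand side: O7-C8 and C5-C4. No link between two atoms is gone outright, and no atom leaves. O7-C9 drops to a single bond, C6-C5 drops to a single bond, and C9-C6 rises to a double bond. C8-C4, a triple bond on the left, is a double bond on the right. The one group that is changed is the alkoxy group: ethoxy in the ethoxy member, methoxy in the methoxy member. It sits on C8, an atom whose bonds change, on each side: on the alkyne carbon on the left, and on the ring carbon between O7 and C4 on the right.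

The reaction energies compared are electronic ones, from the single level B3LYP-D3(BJ)/def2-SVP; reaction energies are ranked with their signs, the more negative being the lower, and not ranked at 1.0 kcal/mol or less apart; the four numbers rest on the structures optimised in the gas phase; one definition serves both members: right-hand side less left-hand side, taken between the separate, relaxed molecules of the two sides.

Taken in the gas phase, the reaction energy is -74.1 kcal/mol in the ethoxy member's case and -75.8 kcal/mol in the methoxy member's: a difference of 1.7 kcal/mol, and the methoxy member lies lower.

In a conductor-like polarizable continuum model of acetonitrile, -74.0 kcal/mol is computed as the reaction energy of the ethoxy member, -75.4 kcal/mol as that of the methoxy member; the methoxy member's reaction energy is the lower of the two, by 1.4 kcal/mol.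

On paper, the methoxy member's reaction forwards and the ethoxy member's backwards add up to an exchange, whose energy is the methoxy member's reaction energy less the ethoxy member's.

Between the gas phase and the conductor-like model of acetonitrile the shifts in reaction energy are +0.1 kcal/mol for the ethoxy member, +0.4 kcal/mol for the methoxy member; the difference reads -1.7 kcal/mol in the gas phase and -1.4 kcal/mol in the conductor-like model of acetonitrile and so changes by 0.3 kcal/mol.

For 333 pairs from 229 reactions of the class, one reaction energy shifts by 0.9 kcal/mol and a pair's difference by 0.4 kcal/mol (median sizes); in eight pairs out of ten the difference changes by 1.1 kcal/mol at most; for the 217 pairs that can be ranked in the gas phase, the ranking in the conductor-like model of acetonitrile is the same in 196, reversed in 1 and too close to call in 20; this pair was itself counted.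

On a further pair from this class, estimate the difference in the conductor-like model of acetonitrile by the one in the gas phase; eight times out of ten the two lie within 1.1 kcal/mol; in 196 of the 217 ranked pairs the lower member stays the same; the 0.4 kcal/mol of a difference compares with 0.9 kcal/mol for a reaction energy on its own: at least double; the accuracy of the continuum model is not what these counts test.

In this pair the difference changes by 0.3 kcal/mol, within the rule's 1.1 kcal/mol; in the gas phase as in the conductor-like model of acetonitrile, the lower reaction energy belongs to the methoxy member.

How often such an estimate holds was counted on some computed cases of the class; for further cases it may hold less often.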